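`C[C@@:7]1(Oc2ccccc2)[CH2:2][CH:8]=[N:4]1>>C/[C:7](Oc1ccccc1)=[N:4]\[CH:8]=[CH2:2]`

`CC(=O)O[C@:7]1(C)[CH2:2][CH:8]=[N:4]1>>CC(=O)O/[C:7](C)=[N:4]/[CH:8]=[CH2:2]`

Taken from left to right as drawn, the one reaction is a four-electron ring opening of a 1-azetine and so is the other.

One change separates the two structures: the phenoxy member carries a phenoxy group on C7, and the acetoxy member carries an acetoxy group there. Left-hand side, in both members: a four-membered ring of C7, C2, C8 and N4, with a double bond between C8 and N4, a methylene at C2, and C7 as a ring carbon bearing a methyl group. Right-hand side, in both members: an open chain running C2, C8, N4, C7, with a methylene end at C2. Now the bond changes, the same for both. C2-C7 breaks, and the ring is gone. C2-C8 rises to a double bond. N4-C7 rises to a double bond. C8-N4 drops to a single bond. Where the varied group sits: on C7, an atom whose bonds change, on both sides of each reaction, attached through its oxygen. Beyond that oxygen lies the phenyl ring in the phenoxy member and the carbonyl carbon in the acetoxy member.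

In the solvent model no structure is relaxed again: reactants and products stand as optimised in the gas phase; lower means further towards the negative; at 1.0 kcal/mol or less apart, two reaction energies are too close to call; both reaction energies are defined alike: the difference between the reactant and the product, each at its lowest located minimum, with the left-hand side subtracted; neither the kind of energy nor the level changes: each number is an electronic reaction energy at B3LYP-D3(BJ)/def2-SVP.

The phenoxy member has a reaction energy of -15.3 kcal/mol in the gas phase, the acetoxy member one of -10.4 kcal/mol; the phenoxy member's reaction energy is the lower of the two, by 4.9 kcal/mol.

For the reaction energy in a conductor-like polarizable continuum model of toluene the calculation returns -15.3 kcal/mol for the phenoxy member and -10.2 kcal/mol for the acetoxy member; the difference comes to 5.1 kcal/mol, and the lower value belongs to the phenoxy member.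

The difference, the acetoxy member's reaction energy less the phenoxy member's, is what a formal exchange would cost or give: the acetoxy member's reaction forwards together with the phenoxy member's backwards.

From the gas phase to the conductor-like model of toluene, 0.0 kcal/mol is the shift of the phenoxy member's reaction energy and +0.2 kcal/mol that of the acetoxy member's; the difference was +4.9 kcal/mol and becomes +5.1 kcal/mol: a change of 0.2 kcal/mol.

In this class, where 313 pairs of 264 reactions are counted, signs aside, the median is 0.5 kcal/mol for a reaction energy's shift and 0.2 kcal/mol for a difference's change, and 0.5 kcal/mol bounds the change in eight pairs out of ten; of 232 pairs with a lower member in the gas phase, that member is still the lower in the conductor-like model of toluene in 225, the other one in none, and the call is too close in 7; that count includes this pair.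

Looking ahead to the next pair of this class, the difference in the gas phase is kept as the estimate in the conductor-like model of toluene, with 0.5 kcal/mol either way covering eight cases out of ten; the ranking is kept in 225 of 232 ranked pairs; for a single reaction energy the median shift is 0.5 kcal/mol, two times the difference's 0.2 kcal/mol or more; the counts compare one setting with the other and give no verdict on the continuum model.

This pair's own difference changes by 0.2 kcal/mol between the two settings, within the rule's 0.5 kcal/mol; and the phenoxy member keeps the lower reaction energy from the gas phase to the conductor-like model of toluene.

How often such an estimate holds was counted on some computed cases of the class; for further cases it may hold less often.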